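`CC(C)(C)[C+]([CH:5]=[CH2:6])[CH:7]=[CH2:4]>>CC(C)(C)C1=[CH:7][CH2:4][CH2:6][CH+:5]1`

`FC(F)[C+]([CH:5]=[CH2:6])[CH:7]=[CH2:4]>>FC(F)C1=[CH:7][CH2:4][CH2:6][CH+:5]1`

Taken from left to right as drawn, the one reaction is a 4 pi electrocyclic ring closure of a pentadienyl cation and so is the other.

Single change between the two: the tert-butyl member carries a tert-butyl group where the difluoromethyl member carries a difluoromethyl group. Left-hand side of each: an open-chain cation, formal positive charge on the unlabelled central carbon, which holds the group and two vinyl arms, one made of C5 and C6, the other of C7 and C4. Right-hand side of each: a five-membered ring of the central carbon, C7, C4, C6 and C5, with the formal positive charge on C5. New on the right: C6-C4, which closes the ring, and a double bond between the central carbon and C7. Gone from the left: two double bonds. C6-C5 drops to a single bond, and C7-C4 drops to a single bond. The changed group sits on the central carbon on both sides: on an atom whose bond to C7 changes, next to C5 and C7, with C6 and C4 further off.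

Structures are not part of the comparison: reactants and products are those optimised at B3LYP-D3(BJ)/def2-SVP for both levels; what is compared throughout is the electronic reaction energy in the gas phase; right-hand side less left-hand side, taken between the reactant and the product, each at its lowest located minimum: that is either member's reaction energy; a difference of 1.0 kcal/mol or less is too close to call; above that, the lower reaction energy is the more negative or less positive one.

At B3LYP/def2-SVP, -20.4 kcal/mol is computed as the reaction energy of the tert-butyl member, -22.8 kcal/mol as that of the difluoromethyl member, so that the difluoromethyl member lies 2.4 kcal/mol lower.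

The tert-butyl member has a reaction energy of -19.5 kcal/mol at B3LYP-D3(BJ)/def2-SVP, the difluoromethyl member one of -22.7 kcal/mol: a difference of 3.2 kcal/mol, and the difluoromethyl member lies lower.

Run the difluoromethyl member's reaction forwards and the tert-butyl member's backwards, on paper: the energy of that exchange is the difluoromethyl member's reaction energy less the tert-butyl member's.

The step from B3LYP/def2-SVP to B3LYP-D3(BJ)/def2-SVP changes the reaction energy of the tert-butyl member by +0.9 kcal/mol and that of the difluoromethyl member by +0.1 kcal/mol; with its sign, the difference is -2.4 kcal/mol before and -3.2 kcal/mol after the change, 0.8 kcal/mol apart.

From 31 reactions of this class 44 pairs were formed and counted: the median shift of a reaction energy is 0.7 kcal/mol in size, the median change of a difference 0.4 kcal/mol; eight in ten differences change by 0.8 kcal/mol or less; 42 pairs can be ranked at B3LYP/def2-SVP, and at B3LYP-D3(BJ)/def2-SVP the ranking is unchanged in 42, reversed in none and lost, as too close, in none; this pair is part of that count.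

Looking ahead to the next pair of this class, estimate the difference at B3LYP-D3(BJ)/def2-SVP by the one at B3LYP/def2-SVP; eight times out of ten the two lie within 0.8 kcal/mol; the lower member stays the lower in 42 of 42 pairs that can be ranked; the 0.4 kcal/mol of a difference compares with 0.7 kcal/mol for a reaction energy on its own: larger, though not double; whether either level is right in itself, these counts do not say.

For this pair the rule is off by 0.8 kcal/mol, a miss within the 0.8 kcal/mol that covers eight pairs in ten; the difluoromethyl member stays the lower member, at B3LYP/def2-SVP and at B3LYP-D3(BJ)/def2-SVP.

How often such an estimate holds was counted on some computed cases of the class; for further cases it may hold less often.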